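Where on its path does the saddle point of this reaction lie, `COC(=O)[C:8](C#N)=[N+:9]=[N-:7].O=[N+]([O-])[CH:5]=[CH2:2]>>COC(=O)[C@:8]1(C#N)[N:9]=[N:7][C@@H:5]([N+](=O)[O-])[CH2:2]1`, and does that place go with the rest of its class?

Begin with the bonds. Two new bonds have to be made, C8-C2 and N7-C5. Two drawn double bonds have to give way as well: C8-N9 drops to a single bond, and C2-C5 drops to a single bond. The step drawn here, read from left to right, is a 1,3-dipolar cycloaddition of a diazo compound to an alkene.

Now take the two molecules in turn and look at each reacting atom. On the left stands the diazo compound. Its carbon, C8, carries an ester group, a methyl ester, and a cyano group. C8 is also joined to a chain of two nitrogens: N9 stands in the middle with a formal positive charge, and N7 stands at the end with a formal negative charge. The partner is nitroethene. Of its two alkene carbons, C5 bears one hydrogen and the nitro group, while C2 is a methylene end with two hydrogens and no other group.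

Next, read the labels across the arrow to see which end meets which. The carbon with the ester and cyano groups, C8, joins the methylene end, C2. The terminal nitrogen, N7, joins the carbon with the nitro group, C5.

The product is a ring of five atoms, running C8, N9, N7, C5, C2 and back to C8. N9-N7 is drawn as a double bond on both sides of the arrow, and the formal charges on N9 and N7 are gone from the product. C8 now has four attachments: the ester group, the cyano group, N9 and C2. C5 has its hydrogen, the nitro group, N7 and C2. C2 stands between C8 and C5 and keeps its two hydrogens. The nitro group keeps its own formal charges. Every atom of the two reactants stands in the product.

At the saddle point C8, N9, N7, C5 and C2 form a ring of five atoms, and in that transition state the ester's carbonyl group is s-trans to the reacting C8-N9 double bond.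

Counted from the complex of the two partners, the energies are electronic, at B3LYP-D3(BJ)/def2-SVP in the gas phase; how far a bond has come is measured by the share made of its change in Wiberg bond order from end to end of the path. 24.5 kcal/mol is the barrier, -8.8 kcal/mol the reaction energy. The saddle point has C8-C2 at 2.12 Å (bond order 0.42) and N7-C5 at 2.20 Å (bond order 0.33). At the saddle point the two forming bonds have come 39% of their way on the mean; its class, 657 steps computed alike, has a median of 34%, with eight of ten from 27% to 39%: this step lies at the upper edge of that span, within a point of its end. These steps split at their median reaction energy, -23.3 kcal/mol: the more downhill half has its saddle points at a median of 32%, the other half at 37%: in this class the bonds have come less far at the saddle points of the more downhill steps; this step is of the less downhill half. Beside two other classes computed alike, from the most downhill on, each with its median reaction energy and the median of how far the bonds have come at its saddle points: 120 steps of the kind an epoxidation of an alkene by a peracid (the Prilezhaev reaction): -52.6 kcal/mol, 28%; this step's own class, 657 steps: -23.3 kcal/mol, 34%; 34 steps of the kind a [2+2] cycloreversion of a beta-lactam to an alkene and an isocyanate: +13.8 kcal/mol, 66%. On a next step of this step's class allow for 7 points to either side of the class's median: eight of ten or more of its steps lie within that; less far the more downhill that next step is. This step's reaction energy is better taken from ωB97M-V/def2-TZVP, which on the same geometries gives -17.2 kcal/mol. At ωB97M-V/def2-TZVP the median reaction energy for this step's class would be about -31 kcal/mol in place of -23.3 kcal/mol.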